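In `[BH3-:8][NH3+:9].c1ccc(/[CH:1]=[N:7]/c2ccoc2)cc1>>[BH2:8][NH2:9].c1ccc([CH2:1][NH:7]c2ccoc2)cc1`, two bonds have to form, H9-N7 and H8-C1, and two have to break, H9-N9 and B8-H8. As drawn, from left to right, this step is a transfer of two hydrogens from an amine borane to an imine.

What are the two partners? The amine borane is `[BH3-:8][NH3+:9]`. Its boron B8 and its nitrogen N9 are joined to each other; B8 carries three hydrogens, H8 among them, and N9 carries three, H9 among them. As drawn, B8 bears a formal negative charge and N9 a formal positive one. The imine is `c1ccc(/[CH:1]=[N:7]/c2ccoc2)cc1`, with its carbon C1 and its nitrogen N7 joined by a double bond.

What sits on the reacting atoms of the imine? C1 carries a phenyl ring and one hydrogen. N7 carries a furan ring, attached through a ring carbon that stands one atom away from the ring oxygen. As drawn, N7 has no hydrogen.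

Where does each hydrogen go? H8 moves from boron to carbon: B8-H8 breaks and H8-C1 forms. H9 moves from one nitrogen to the other: H9-N9 breaks and H9-N7 forms. Both transfers belong to the same step. B8 and N9 are neighbours, so the two hydrogens start on adjacent atoms. C1 and N7 are neighbours as well, so the two hydrogens also end on adjacent atoms.

What becomes of the imine? C1-N7 drops to a single bond. C1 ends as a methylene carbon between the phenyl ring and N7, with H8 beside the hydrogen it already had. N7 ends with the former H9, C1 and the furan ring, which makes the product `c1ccc([CH2:1][NH:7]c2ccoc2)cc1`, a secondary amine. The phenyl ring and the furan ring appear unchanged on both sides of the arrow.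

What becomes of the amine borane? It ends as the aminoborane `[BH2:8][NH2:9]`. B8 keeps two hydrogens and N9 keeps two, and the drawing carries no formal charges on either atom. B8 and N9 stay joined on both sides of the arrow.

A bond's progress is the share made of its change in Wiberg bond order from end to end of the path; the energies, electronic, in the gas phase, at B3LYP-D3(BJ)/def2-SVP, count from the complex of the two partners. This step's barrier is 17.1 kcal/mol and its reaction energy -19.4 kcal/mol. The saddle point in numbers: H9-N7 1.37 Å (bond order 0.37), H8-C1 1.42 Å (bond order 0.41), H9-N9 1.22 Å (bond order 0.53) and B8-H8 1.39 Å (bond order 0.51).

At the saddle point the four forming and breaking bonds have come 42% of their way on the mean; its class, 36 steps computed alike, has a median of 38%, with eight of ten from 36% to 41%: this step lies at the upper edge of that span. Of these steps the half with a reaction energy of -19.1 kcal/mol or under has its saddle points at a median of 38%, the other half at 38%: in this class the two halves do not part clearly; this step is of the more downhill half. Beside two other classes computed alike, from the most downhill on, each with its median reaction energy and the median of how far the bonds have come at its saddle points: 67 steps of the kind a diimide reduction of an alkyne: -89.5 kcal/mol, 15%; this step's own class, 36 steps: -19.1 kcal/mol, 38%; 58 steps of the kind a 1,5-electrocyclisation of a vinyldiazo compound to a 3H-pyrazole: -2.4 kcal/mol, 41%. At the more reliable ωB97M-V/def2-TZVP the median reaction energy for the 1,5-electrocyclisation of a vinyldiazo compound to a 3H-pyrazole would be about -9 kcal/mol in place of -2.4 kcal/mol.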